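Begin at the reactant end of the path, before any bond has started to change. The step as drawn, with its reacting atoms labelled, is `C[C@@]1(c2ccc(F)cc2)C[C@@H:5]2[CH:7]=[CH:3][C@H:9]1[C:8](=O)[O:6]2>>O=[C:8]=[O:6].C[C@@]1(c2ccc(F)cc2)C[CH:5]=[CH:7][CH:3]=[CH:9]1`. As drawn, from left to right, this step is a retro-Diels-Alder loss of carbon dioxide from the bicyclic adduct of a 2-pyrone and an alkene.

Now take the left-hand side on its own, `C[C@@]1(c2ccc(F)cc2)C[C@@H:5]2[CH:7]=[CH:3][C@H:9]1[C:8](=O)[O:6]2`. What do you have there? One molecule, with two bridgehead carbons, C5 and C9, joined by three bridges of two atoms each. Walk along the first bridge: from C5 you reach C7, then C3, then C9, and C7 and C3 share a double bond. Walk along the second: C5 is bonded to O6, O6 to C8, and C8 to C9. C8 also carries a carbonyl oxygen, so this bridge is a cyclic ester. The third bridge runs from C5 through a methylene group to a quaternary carbon, and that carbon is bonded to C9.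

What sits on the reacting atoms? C3, C5, C7 and C9 each carry one hydrogen. The substituents stand one atom away from C9: the quaternary carbon bears a methyl group and a phenyl ring with fluorine in the para position. C5 has the methylene group as its neighbour.

Which bonds have to go? Two bonds break, C9-C8 and C5-O6, and these are the two links that tie the ester bridge to the bridgeheads. What leaves? The bridge departs as `O=[C:8]=[O:6]`, one molecule of carbon dioxide made of C8, O6 and the carbonyl oxygen. In it, O6-C8 rises to a double bond.

And what stays behind? The remainder is `C[C@]1(c2ccc(F)cc2)[CH:9]=[CH:3][CH:7]=[CH:5]C1`, a six-membered carbon ring with two double bonds. Within this ring, C9-C3 rises to a double bond and C7-C5 rises to a double bond, while C3-C7 drops to a single bond. No new bond joins atoms that were apart in the reactant. The quaternary carbon keeps its methyl group and its fluorophenyl group, and it now stands beside the double bond at C9. The methylene group stands beside the double bond at C5.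

Counted from the minimum at the reactant end of the path, the energies are electronic, at B3LYP-D3(BJ)/def2-SVP in the gas phase; how far a bond has come is measured by the share made of its change in Wiberg bond order from end to end of the path. 31.2 kcal/mol is the barrier, -8.5 kcal/mol the reaction energy. The saddle point in numbers: C9-C8 1.77 Å (bond order 0.61) and C5-O6 2.21 Å (bond order 0.26). 53%: so far, on the mean, the two breaking bonds have come at the saddle point; over 246 steps of the class, computed alike, the median is 54%, and the middle eight tenths run from 53% to 55%: this step lies at the lower edge of that span, within a point of its end. Up to a reaction energy of -9.5 kcal/mol, their median, these steps make up the more downhill half, with saddle points at a median of 54%; the other half at 54%: within a point of each other: in this class the two halves do not part; this step is of the less downhill half. Three classes, computed alike and ordered by their median reaction energies, each with that median and, behind it, the median of how far the bonds have come at its saddle points: a 1,3-dipolar cycloaddition of an azomethine ylide to an alkene, 263 steps: -43.1 kcal/mol, 26%; this step's class, 246 steps: -9.5 kcal/mol, 54%; a retro-Diels-Alder loss of an alkyne from a 7-oxanorbornadiene to a furan, 224 steps: +11.2 kcal/mol, 60%. Of every 100 steps of this step's class 0 have the bond in C9-C8's place further along at the saddle point, 100 the one in C5-O6's place, and in 0 the two are level or no call can be made; in this step C5-O6 is the further along. Within one point of the median of this step's class: there lie eight of ten or more of its steps, and so much a next step of the class has to allow for.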